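`C[c:8]1[n:6][n:3][cH:10][n:7][n:2]1.O=C/[CH:5]=[CH:1]/C(F)(F)F`

Which bonds have to be made and which broken between C8, C10, C1 and C5 in `C[c:8]1[n:6][n:3][cH:10][n:7][n:2]1.O=C/[CH:5]=[CH:1]/C(F)(F)F>>C[C@@:8]12[N:6]=[N:3][C@@H:10]([N:7]=[N:2]1)[C@@H:5](C=O)[C@@H:1]2C(F)(F)F`?

As drawn, from left to right, this step is a Diels-Alder reaction of an azine with an alkene.

Two bonds form, C8-C1 and C10-C5. No bond breaks as drawn; every other bond that changes keeps its two atoms and changes its order.

What are the two molecules? The azine `C[c:8]1[n:6][n:3][cH:10][n:7][n:2]1` is drawn as a six-membered aromatic ring of two carbons and four nitrogens, which reads around as C8, N6, N3, C10, N7, N2. C8 bears a methyl group and C10 bears a hydrogen. The nitrogens stand in two adjacent pairs, N6 beside N3 and N7 beside N2, so the two ring carbons lie opposite each other. The alkene `O=C/[CH:5]=[CH:1]/C(F)(F)F` has its double bond between C1 and C5. C5 bears a formyl group and a hydrogen, C1 bears a trifluoromethyl group and a hydrogen, and the two groups are drawn on opposite sides of the double bond.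

Which atom meets which? C8, the ring carbon with the methyl group, bonds to C1, the alkene carbon with the trifluoromethyl group. C10, the ring carbon with the hydrogen, bonds to C5, the alkene carbon with the formyl group.

What becomes of the remaining bonds? C8-N2, C8-N6, N7-C10 and N3-C10 each drops to a single bond. N2-N7 and N6-N3 each rises to a double bond. C1-C5 drops to a single bond.

What is new in the product? It is bicyclic: C8 and C10 are now bridgeheads, joined by three bridges of two atoms each, namely N6 and N3, N2 and N7, and C1 and C5. C8 now bears the methyl group, two nitrogens and C1.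

Barriers from the separated molecules, in electronic energy, in the gas phase, on geometries optimised at B3LYP-D3(BJ)/def2-SVP.

The barrier of this step: 13.6 kcal/mol at B3LYP-D3(BJ)/def2-SVP; 19.0 kcal/mol at B3LYP-D3(BJ)/def2-TZVP; the move, +5.4 kcal/mol.

In its class, 221 steps computed alike, the same change comes to +4.3 kcal/mol in the median and to between +3.6 kcal/mol and +5.5 kcal/mol in eight of ten: this step lies inside that span.

For a next step of this class computed alike: add the class's median to the barrier at B3LYP-D3(BJ)/def2-SVP and allow for 1.2 kcal/mol: so near the sum came to the barrier at B3LYP-D3(BJ)/def2-TZVP in eight of ten or more of these steps.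

Held against this step: the sum, 17.9 kcal/mol, lies 1.1 kcal/mol from the barrier at B3LYP-D3(BJ)/def2-TZVP, 19.0 kcal/mol: inside the allowance.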